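The ring of atoms in which the bonds change is what to look for in this reaction: `C1CC1[C:6]([CH:7]=[CH2:2])=[O:8].C1C[CH:9]=[CH:4]1>>C1CC1[C:6]1=[CH:7][CH2:2][C@H:4]2CC[C@H:9]2[O:8]1`. As drawn, from left to right, this step is a hetero-Diels-Alder reaction of a heterodiene with an alkene. At the saddle point that ring has six reacting atoms, running C2, C7, C6, O8, C9, C4 and back to C2, and its shape is exo.

The heterodiene is `[CH2:2]=[CH:7][C:6](=[O:8])C1CC1`, a ketone with a vinyl group and a cyclopropyl group on its carbonyl carbon. Its four reacting atoms form a chain. C2 is the methylene end of the vinyl group, C7 is the vinyl carbon with one hydrogen, C6 is the carbonyl carbon and O8 is the carbonyl oxygen. C6 bears the cyclopropyl ring, the one substituent on this chain. C2 and C7 bear hydrogens alone, and O8 is bonded to C6 alone.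

The alkene is `[CH:9]1=[CH:4]CC1`, cyclobutene. Its double bond is C4-C9. Each of these two carbons bears one hydrogen and one methylene group of the four-membered ring, and those two methylene groups are bonded to each other.

Two bonds form. C2-C4 forms between the methylene end of the vinyl group and one alkene carbon. O8-C9 forms between the carbonyl oxygen and the other alkene carbon. Inside the chain, C7-C6 rises to a double bond, while C2-C7 drops to a single bond and C6-O8 drops to a single bond. In the alkene, C4-C9 drops to a single bond. Each of these three bonds stays in place as a single bond, and no bond of the drawing is lost altogether.

The product is `[CH:7]1=[C:6](C2CC2)[O:8][C@@H:9]2CC[C@@H:4]2[CH2:2]1`. Its new six-membered ring contains C6, C7, C2, C4, C9 and O8, and it shares C4-C9 with the four-membered ring, which comes through from cyclobutene. O8 is now a ring oxygen between C6 and C9. The cyclopropyl ring is still on C6, which is now one end of the ring double bond and is bonded to the ring oxygen. C2 is a methylene group between C7 and C4. C4 and C9 each keep their hydrogen and are stereocentres as drawn.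

A bond's progress is the share made of its change in Wiberg bond order from end to end of the path; the energies, electronic, in the gas phase, at B3LYP-D3(BJ)/def2-SVP, count from the complex of the two partners. The step has a barrier of 20.6 kcal/mol and a reaction energy of -28.9 kcal/mol. The saddle point has C2-C4 at 2.04 Å (bond order 0.45) and O8-C9 at 2.19 Å (bond order 0.26). The 165 steps of its class, computed alike, have a median of 35% for how far the two forming bonds have come at the saddle point, and eight of ten lie between 28% and 42%; here it is 37% on the mean: this step lies inside that span. Halved at the median of their reaction energies, -29.0 kcal/mol, these steps show a median of 30% at the saddle points of the more downhill half and of 39% in the other half: in this class the bonds have come less far at the saddle points of the more downhill steps; this step is of the less downhill half. Three classes computed alike, in the order of their median reaction energies, each with that median and with the median of how far the bonds have come at its saddle points: a retro-Diels-Alder loss of dinitrogen from the bicyclic adduct of an azine and an alkene, 196 steps: -35.2 kcal/mol, 39%; this step's class, 165 steps: -29.0 kcal/mol, 35%; a [2+2] cycloreversion of a beta-lactone to a ketene and a carbonyl compound, 143 steps: +25.4 kcal/mol, 62%. In 63 of every 100 steps of this step's class the bond that stands in C2-C4's place is further along at the saddle point than the one in O8-C9's, in 0 the other way round; in 37 the two are level or no call can be made; in this step C2-C4 is the further along. In this step's class the bonds have come within 7 points of the class's median in eight of ten or more of the steps: so much to allow for on a next step of the class; less far the more downhill that next step is.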